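Notes to self on `C/N=[C:3]1\[O:1][CH2:6][O:4][CH2:5]1>>C/N=[CH:3]/[CH:5]=[O:4].[O:1]=[CH2:6]`. Reading the reactant `C/N=[C:3]1\[O:1][CH2:6][O:4][CH2:5]1` as drawn: a five-membered ring holding O1, C6, O4, C5 and C3. C3 carries the exocyclic double bond to the methyl-bearing nitrogen and is bonded to O1 and C5. C6 is a methylene group sitting between the two oxygens. C5 is bonded to O4 and carries H5.

What has to change, from the drawn structures. C3-O1 breaks and O4-C6 breaks, so O1 and C6 go off as `[CH2:6]=[O:1]`. C5-H5 breaks and C3-H5 forms, so the hydrogen sits on the neighbouring carbon in `C/N=[CH:3]/[CH:5]=[O:4]`. C5-O4 rises to a double bond, and C6-O1 rises to a double bond. The reacting atoms O1, C6, O4, C5, H5 and C3 form a ring of six atoms at the transition state.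

Now the guess from structures alone. The forecaster reasoned that a hydrogen shift between adjacent carbons is costly when two ring bonds stretch alongside it. It thought the nitrogen on C3 would stabilise positive character there once C3-O1 loosens, and it thought the lone pairs on O4 would push density toward C5. The forecaster expected a high barrier all the same. It reasoned that loss of C3-O1 creates the deficiency at C3 that pulls H5 over, so C3-O1 should be strongly stretched. The forecaster expected the new C3-H5 contact to remain long, and it concluded that C3-O1 would be further along in bond order than C3-H5.

The data set of Grambow, Pattanaik and Green reports no path followed down from this saddle point; it checked that the motion of the imaginary mode fits the bonds that change. The saddle point and the energies at B97-D3/def2-mSVP are the set's: electronic energies in the gas phase, each side as the set optimised it, the molecules of a side together as one complex. Ours, at B3LYP-D3(BJ)/def2-SVP on the set's geometries, are the bond orders (Wiberg, IAO basis), the IAO charges and any energy named at that level.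

How does the saddle point look? On the hydrogen: C3-H5 at the transition state, 1.30 Å, is shorter than C5-H5, 1.62 Å. For reference, the optimised structures have a C5-H5 distance of 1.10 Å in the reactant and a C3-H5 distance of 1.10 Å in the products' complex. The blind forecast of 1.45 Å for C3-H5 at the transition state came out 0.15 Å too long, which counts as a hit. For the two ring bonds, C3-O1 at the transition state, 1.72 Å, is longer than O4-C6, 1.62 Å. As for the stretch at the imine carbon, the blind forecast of 2.05 Å for C3-O1 at the transition state came out 0.33 Å too long.

How far has each bond come? In shares of bond-order change, C5-H5 stands at 68% of its change in bond order, and C3-H5 stands at 56% of its change in bond order. For the carbon-oxygen pair, C3-O1 stands at 48% of its change in bond order, and O4-C6 stands at 31% of its change in bond order. Two rankings are firm: at the transition state, C5-H5 is further along than O4-C6, and at the transition state, C5-H5 is further along than C3-O1. Turning to C3-O1 against C3-H5: the blind forecast that C3-O1 would be further along than C3-H5 at the transition state has the numbers leaning against it: they put C3-H5 ahead, though not by enough on every measure for a firm call. Overall, the four forming and breaking bonds have made 51% of their change in bond order on average at the transition state, and this is a central transition state.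

Does H5 carry charge while bridging? The calculation gives a charge of 0.14 e on H5 in the reactant and a charge of 0.10 e on H5 at the transition state.

Energies. The climb comes out as a barrier of 74.8 kcal/mol above the reactant. About that height, the blind forecast of 55.0 kcal/mol for the barrier came out 19.8 kcal/mol too low. Comparing the two sides gives a 17.1 kcal/mol reaction energy. The way back has a reverse barrier above the products' complex that comes to 57.7 kcal/mol.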